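Which bonds change in the step `[CH:5]#[N+:2][CH2-:8].N#C[C:7]1=[CH:1]CCC1>>N#C[C@:7]12CCC[C@H:1]1[CH2:8][N:2]=[CH:5]2`, and what barrier does the calculation give it within its class?

As drawn, C7 of `N#C[C:7]1=[CH:1]CCC1` carries the cyano group and a ring methylene, and its neighbour C1 carries one hydrogen and a ring methylene; a double bond joins C7 and C1 within a five-membered carbocycle. In `[CH:5]#[N+:2][CH2-:8]`, C5 carries one hydrogen and a triple bond to N2, which has a formal positive charge, and N2 is joined to C8, a methylene end with a formal negative charge. As drawn, from left to right, this step is a 1,3-dipolar cycloaddition of a nitrile ylide to an alkene.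

The ylide offers a chain of three atoms, C5, N2 and C8, and the new bonds are made at its two ends. The alkene offers its two carbons, C7 and C1. Two bonds form: C5-C7 forms between the hydrogen-bearing end of the ylide and the cyano-bearing alkene carbon, and C8-C1 forms between the methylene end and the alkene carbon that bears hydrogen. No bond breaks. C7-C1 drops to a single bond, and the carbon-nitrogen triple bond of the ylide appears as a double bond in the product. The product `N#C[C@@:7]12[CH:5]=[N:2][CH2:8][C@@H:1]1CCC2` has a new five-membered ring of C5, N2, C8, C1 and C7, which shares C7 and C1 with the carbocycle, and it carries no formal charge. C7 now bears four carbon neighbours, one of them the cyano carbon, and C1 keeps its hydrogen; both are drawn as stereocentres.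

Gas phase, electronic energies, barriers from the separated molecules; the geometries come from B3LYP-D3(BJ)/def2-SVP. The barrier of this step: 5.4 kcal/mol at M06-2X/def2-TZVP; 5.3 kcal/mol at ωB97M-V/def2-TZVP; the move, -0.1 kcal/mol. Over 102 steps of the class, computed alike, that change has a median of -0.2 kcal/mol; its middle eight tenths run from -0.5 kcal/mol to +0.1 kcal/mol: this step lies inside that span. The class's median move, -0.2 kcal/mol, is small: what counts on a next step of this class computed alike is the allowance: the barrier at M06-2X/def2-TZVP with the median added came within 0.3 kcal/mol of the barrier at ωB97M-V/def2-TZVP in eight of ten or more of these steps. For this step the sum is 5.2 kcal/mol and the barrier at ωB97M-V/def2-TZVP 5.3 kcal/mol: 0.1 kcal/mol apart, within the allowance.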